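`CO[C@@H:3]1[C:1](=O)[CH:7]=[C:8]1Oc1ccccc1`

C1-C3 is the bond that has to break in `CO[C@@H:3]1[C:1](=O)[CH:7]=[C:8]1Oc1ccccc1>>CO/[CH:3]=[C:8](/Oc1ccccc1)[CH:7]=[C:1]=O`. As drawn, from left to right, this step is an electrocyclic ring opening of a cyclobutenone to a vinylketene. Between atoms that start apart, the drawing shows no new bond.

Which groups sit on the reacting atoms? The reactant holds a four-membered ring. Within it, C1 carries the carbonyl oxygen, C3 carries a hydrogen and a methoxy group, C8 carries a phenoxy group, and C7 carries a hydrogen. The breaking bond therefore joins the carbonyl carbon to the carbon with the methoxy group.

What must the rest of the carbon frame do? As drawn, C7-C8 drops to a single bond, C1-C7 rises to a double bond, and C8-C3 rises to a double bond. In the product, C3 keeps its methoxy group, C8 keeps its phenoxy group, and C7 links C8 to C1, which stands between C7 and the oxygen.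

How long is the breaking bond at the saddle point? The optimised reactant has C1-C3 measuring 1.58 Å at the reactant end of the path, and the saddle-point structure has C1-C3 measuring 2.15 Å at the transition state.

A length leaves open how much of the bonding has gone. By bond order is meant the Wiberg bond order in the IAO basis, by charge the IAO charge, at B3LYP-D3(BJ)/def2-SVP. C1-C3 stands at 60% of its change in bond order at the transition state, with a bond order of 0.39 for C1-C3.

What have the neighbouring bonds reached at that point? The optimised structure has a bond order of 1.38 for C1-C7, a bond order of 1.26 for C8-C3 and a bond order of 1.29 for C7-C8.

Where between reactant and product does this structure lie, and is anything else met on the way? This is a central transition state, and the path runs in one stage.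

Does charge pass between the two carbons as they part? The reactant structure has C1 with a charge of 0.35 e at the reactant end of the path and C3 with a charge of 0.04 e. Next come C1 with a charge of 0.39 e at the transition state and C3 with a charge of -0.05 e.

How high is the climb, and where does the step end? Unless something else is named, an energy here is an electronic energy at B3LYP-D3(BJ)/def2-TZVP on geometries from B3LYP-D3(BJ)/def2-SVP in the gas phase, and a barrier is counted from the minimum at the reactant end of the path. The calculation arrives at a barrier of 29.0 kcal/mol in electronic energy above the minimum at the reactant end of the path at B3LYP-D3(BJ)/def2-TZVP//B3LYP-D3(BJ)/def2-SVP in the gas phase. Ending at `CO/C=C(\C=C=O)Oc1ccccc1`, the step has a -2.6 kcal/mol reaction energy in electronic energy between the minima at the two ends of the path at B3LYP-D3(BJ)/def2-TZVP//B3LYP-D3(BJ)/def2-SVP in the gas phase.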